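Question: for the step `C1CC([C:9]([CH:10]=[C:8]=[O:3])=[O:5])C1.C[C:7]#[CH:2]>>C[c:7]1[c:8](=[O:3])[cH:10][c:9](C2CCC2)[o:5][cH:2]1`, how high is the barrier and what does the transition state look like?

The forecaster reasoned that the chain from O5 through C9 and C10 to C8 would serve as the four-atom part of the new ring and that C7 and C2 would supply the remaining two atoms.

As drawn, from left to right, this step is a [4+2] cycloaddition of an alpha-oxoketene with an alkyne to a 4H-pyran-4-one.

Partner A is `[O:3]=[C:8]=[CH:10][C:9](=[O:5])C1CCC1`, which bears O3, O5, C8, C9 and C10, and partner B is `[CH:2]#[C:7]C`, which bears C2 and C7. The cyclobutyl group is bonded to C9, and the methyl group is bonded to C7. Two bonds form, O5-C2 and C8-C7. In the drawing, C9-C10 rises to a double bond, while O5-C9 and C10-C8 each drop to a single bond and C2-C7 drops from a triple to a double bond. The product `Cc1coc(C2CCC2)cc1=O` carries a six-membered ring.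

The forecaster argued that the ketene carbon C8 would be strongly electrophilic and that the carbonyl oxygen O5 would be the nucleophilic end. The forecaster concluded that C8-C7 would be the shorter of the two forming bonds at the transition state and that O5-C2 would stay clearly longer. The transition state should sit midway along the path. The forecaster judged that alkynes would be poorer partners than alkenes or carbonyls in this kind of ring closure. It reasoned that the substituted carbon C7 going to the ketene carbon would be a pairing that a simple polarity argument would not put first. So the forecaster expected no particularly low barrier above the complex of the two partners.

Now to the saddle point itself. The optimised structure has a single imaginary frequency of 425i cm-1, and the path has a single stage.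

The carbon-oxygen bond comes next, and the calculation places it with an O5-C2 distance of 2.18 Å at the transition state. The forecast of 2.45 Å for O5-C2 came out 0.27 Å too long. For the carbon-carbon bond, the same structure has a C8-C7 distance of 2.13 Å. The forecast of 2.15 Å for C8-C7 came out 0.02 Å too long, which counts as a hit. The path ends with an O5-C2 distance of 1.36 Å at the product end of the path and a C8-C7 distance of 1.48 Å.

Now to bond orders and charges. The charges are IAO charges and the bond orders are of Wiberg's kind, in the IAO basis, at B3LYP-D3(BJ)/def2-SVP. The chain of partner A shows a bond order of 1.22 for C9-C10 at the transition state, a bond order of 1.59 for O5-C9 and a bond order of 1.44 for C10-C8. The carbonyl group at the ketene end comes with a bond order of 1.94 for O3-C8, and the alkyne unit of partner B comes with a bond order of 2.47 for C2-C7.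

The two forming bonds are the heart of the answer. The bond order of O5-C2 at the transition state, 0.20, is smaller than that of C8-C7, 0.31. Expressed as progress, O5-C2 stands at 18% of its change in bond order at the transition state, and C8-C7 stands at 30% of its change in bond order. On average the two forming bonds stand at 24% of their change in bond order, and the computed structure carries a synchronicity of 0.74 at the transition state. On the character of the saddle point, the blind forecast that the transition state would be central does not hold: this is an early transition state.

The frontier orbitals are the next thing to read, and the gap from the HOMO of partner A to the LUMO of partner B at B3LYP-D3(BJ)/def2-SVP, 8.3 eV, is larger than the gap from the HOMO of partner B to the LUMO of partner A at B3LYP-D3(BJ)/def2-SVP, 5.7 eV. The second of these gaps joins the HOMO of partner B at -7.3 eV at B3LYP-D3(BJ)/def2-SVP with the LUMO of partner A at -1.6 eV at B3LYP-D3(BJ)/def2-SVP. Between the partners, partner B has given up 0.15 e of charge at the transition state, and partner A has taken up 0.15 e of charge at the transition state. The alkyne end bound for O5 carries -0.25 e on C2 at the reactant end of the path and then -0.07 e on C2 at the transition state.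

The last question is the energy. What follows is electronic energy at ωB97M-V/def2-TZVP on geometries from B3LYP-D3(BJ)/def2-SVP in the gas phase wherever nothing else is named, with each barrier counted from the complex of the two partners. Bending the partners into their shapes at the saddle point has a price, and the electronic distortion energy of partner B at B3LYP-D3(BJ)/def2-SVP in the gas phase, 11.5 kcal/mol, is smaller than that of partner A, 17.6 kcal/mol. Against that price stands an electronic interaction energy of -13.0 kcal/mol between the two distorted partners at the transition state at B3LYP-D3(BJ)/def2-SVP in the gas phase. Across the path from end to end, the calculation gives a -52.7 kcal/mol reaction energy in electronic energy between the minima at the two ends of the path at ωB97M-V/def2-TZVP//B3LYP-D3(BJ)/def2-SVP in the gas phase.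

One figure for the climb is a barrier in electronic energy above the separated molecules at B3LYP-D3(BJ)/def2-SVP in the gas phase that comes to 16.2 kcal/mol. For the question as set, the calculation arrives at a barrier in electronic energy above the complex of the two partners at ωB97M-V/def2-TZVP//B3LYP-D3(BJ)/def2-SVP in the gas phase that comes to 28.4 kcal/mol. The blind forecast of 24.0 kcal/mol for the barrier in electronic energy above the complex of the two partners at ωB97M-V/def2-TZVP//B3LYP-D3(BJ)/def2-SVP in the gas phase came out 4.4 kcal/mol too low.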